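I start with the drawing: `C[Si](C)(C)O[CH2:8][CH2:7][Se@@:1](C)=[O:6]>>C[Se:1][OH:6].C[Si](C)(C)O[CH:8]=[CH2:7]`. Se1 carries a methyl group and O6, and it is bonded to C7. C7 is a methylene carbon joined to C8. C8 carries H8 and an oxygen, and that oxygen bears a trimethylsilyl group. So the atom that takes H8 and the carbon that gives it up are both within this one chain. I read the changes off both sides. H8-O6 forms. H8-C8 breaks. C7-Se1 breaks. C8-C7 rises to a double bond, and Se1-O6 drops to a single bond. On the right stand two separate molecules, and Se1 keeps its methyl group and O6 in one of them.

As drawn, from left to right, this step is a selenoxide syn elimination.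

Now I fix the structures. The saddle point and the minima on both sides were optimised at B3LYP-D3(BJ)/def2-SVP. Every other level here is a single point on those same structures. Three questions are open. How high is this saddle point? How far does that number differ from level to level? What is the energy balance between the two sides?

Unless something else is named, an energy here is an electronic energy at B3LYP-D3(BJ)/def2-SVP in the gas phase, and a barrier is counted from the reactant at its lowest located minimum.

I take the shifts now, and I begin with the level that keeps the basis set. In electronic energy in the gas phase, the change from B3LYP-D3(BJ)/def2-SVP to B3LYP/def2-SVP//B3LYP-D3(BJ)/def2-SVP moves the barrier, counted from the reactant at its lowest located minimum, by 0.8 kcal/mol, which counts as about the same. Next I change the basis set. In electronic energy in the gas phase, the change from B3LYP-D3(BJ)/def2-SVP to B3LYP-D3(BJ)/6-31G(d)//B3LYP-D3(BJ)/def2-SVP raises the barrier, counted from the reactant at its lowest located minimum, by 2.0 kcal/mol. Then I keep that basis set and change the functional. In electronic energy in the gas phase, the change from B3LYP-D3(BJ)/def2-SVP to M06-2X/6-31G(d)//B3LYP-D3(BJ)/def2-SVP raises the barrier, counted from the reactant at its lowest located minimum, by 7.1 kcal/mol.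

Now the barriers themselves, in the same order. On the geometries optimised at B3LYP-D3(BJ)/def2-SVP, the saddle point's and those of the minima on both sides, the barrier in electronic energy above the reactant at its lowest located minimum in the gas phase comes to 22.0 kcal/mol at B3LYP-D3(BJ)/def2-SVP, 21.2 kcal/mol at B3LYP/def2-SVP, 24.0 kcal/mol at B3LYP-D3(BJ)/6-31G(d) and 29.1 kcal/mol at M06-2X/6-31G(d).

That leaves the balance between `C[Se@@](=O)CCO[Si](C)(C)C` on one side and `C[Se]O` with `C=CO[Si](C)(C)C` on the other. I keep the same order of levels. The calculation starts with a reaction energy of 2.8 kcal/mol in electronic energy between the separate, relaxed molecules of the two sides at B3LYP-D3(BJ)/def2-SVP in the gas phase. Next I write down a reaction energy of -5.9 kcal/mol in electronic energy between the separate, relaxed molecules of the two sides at B3LYP/def2-SVP//B3LYP-D3(BJ)/def2-SVP in the gas phase. Then comes a reaction energy of 5.6 kcal/mol in electronic energy between the separate, relaxed molecules of the two sides at B3LYP-D3(BJ)/6-31G(d)//B3LYP-D3(BJ)/def2-SVP in the gas phase. I close the list with a reaction energy of 2.9 kcal/mol in electronic energy between the separate, relaxed molecules of the two sides at M06-2X/6-31G(d)//B3LYP-D3(BJ)/def2-SVP in the gas phase.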